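Let us begin with what is drawn on the board: `O([C@@H]1COC(=O)C1)C(=O)/[CH:9]=[CH:1]/CCl.[CH:5]1=[CH:2][CH:3]=[CH:7]C1.C1CC(NC(=S)Nc2cc(C(F)(F)F)cc(C(F)(F)F)c2)CCC1>>C1(OC[C@H](C1)OC(=O)[C@@H:9]1[C@@H:1](CCl)[C@H:7]2[CH:3]=[CH:2][C@@H:5]1C2)=O.C1CCC(NC(Nc2cc(C(F)(F)F)cc(C(F)(F)F)c2)=S)CC1`. In the substrate, a double bond joins C9 and C1. C9 carries the ester group and C1 carries the chloromethyl group. The cyclopentadiene has double bonds between C7 and C3 and between C2 and C5. In the product, C1-C7 and C9-C5 are new bonds, and C3-C2 has become a double bond, while C9-C1, C7-C3 and C2-C5 have become single bonds. The aryl cyclohexyl thiourea stands unchanged on both sides. Read left to right, the step is a Diels-Alder reaction of an unsaturated carbonyl compound with a thiourea beside it.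

Let us hear the forecast before any number goes up. The forecaster was given the drawings, the changing bonds, the method and what was asked, but no number. The forecaster reasoned that the cyclopentadiene should act as the electron-rich diene and the substrate as the dienophile. It expected a single concerted event with no intermediate. The forecaster thought the two nitrogen-hydrogen groups of the thiourea should bind the ester carbonyl oxygen. That binding should make the alkene more electron-poor. The forecaster argued that the ester would polarise the alkene and make C1 the electrophilic end. It reasoned that C9 could build up enolate-like charge under attack of the diene at C1. The forecaster expected C1-C7 to be clearly more advanced than C9-C5, and it thought the binding at the carbonyl should increase that imbalance. The chloromethyl group should resist a very short bond at C1, and its electron-withdrawing effect should keep C1 electrophilic.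

For the barrier the forecaster reasoned that a diene locked in its reactive shape would pay no penalty. It judged that the substituent on C1 should make this alkene slower than a simple acrylate, and it thought the thiourea would offset part of that cost. The forecaster argued that a barrier counted from bound partners would get no benefit from their association.

Now we go to the calculation. OrbMol v2 (a neural network potential) supplied both geometries and energies. The potential approximates ωB97M-V with def2-TZVPD. Geometries and energies both include a correction from a small network taught on similar steps at the potential's target DFT level. Energies are gas-phase electronic energy, counted from the reactant-side minimum; at the reactant end the molecules lie together as a single complex.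

How high is the climb? Our calculation shows an 18.3 kcal/mol barrier. The blind guess of 15.0 kcal/mol for the barrier lies 3.3 kcal/mol under the calculated value. For the overall step we have a reaction energy that comes to -21.8 kcal/mol from start to end of the path, where the products remain together as one complex. A single arrangement and conformer of the partners was followed, and a lower one may exist.

Now for the geometry, beginning with the product. There we read C1-C7 at 1.56 Å at the end of the path and C9-C5 at 1.58 Å at the path's product end.

Next, the transition state itself. GFN2-xTB supplied the Wiberg bond orders. The alkene bond of the substrate appears as C9-C1 with a bond order of 1.41 at the saddle point. In the cyclopentadiene ring we read C7-C3 with a bond order of 1.39, C3-C2 with a bond order of 1.41 and C2-C5 with a bond order of 1.50. The forming bonds show C1-C7 with a bond order of 0.43 and C9-C5 with a bond order of 0.24.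

What about their lengths? The optimised structure shows C1-C7 measuring 2.05 Å at the saddle. The forecast of 2.08 Å for C1-C7 is 0.03 Å longer than the calculated value. On the side of the ester group, the structure has C9-C5 of length 2.37 Å at the transition state. The guess of 2.45 Å for C9-C5 is 0.08 Å longer than the calculated value. A hydrogen bond that is not drawn joins a hydrogen on nitrogen of the aryl cyclohexyl thiourea to a carbonyl oxygen (two bonds from C9) at all three points. The carbonyl group on the alkene lies away from the diene (exo), and the other approach is not told here.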